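`CC(=O)Oc1cccc([C:1]#[N+:9][S-:3])c1.CO[CH:2]=[CH2:8]`

Two bonds to make, C1-C8 and S3-C2, and none to break outright: `CC(=O)Oc1cccc([C:1]#[N+:9][S-:3])c1.CO[CH:2]=[CH2:8]>>CO[C@H:2]1[S:3][N:9]=[C:1](c2cccc(OC(C)=O)c2)[CH2:8]1`. The step drawn here, read from left to right, is a 1,3-dipolar cycloaddition of a nitrile sulfide to an alkene.

Start with the nitrile sulfide, `CC(=O)Oc1cccc([C:1]#[N+:9][S-:3])c1`. Its reacting chain runs C1, N9, S3: C1 is triple-bonded to N9, and N9 is singly bonded to S3. Formal charges as drawn: plus on N9, minus on S3. C1 carries one substituent, a benzene ring, and that ring has an acetoxy group meta to C1, joined through the single-bonded oxygen of the ester. Every bond of the ester group and of the benzene ring is the same on both sides of the arrow.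

The alkene partner is `CO[CH:2]=[CH2:8]`, methyl vinyl ether. Its double bond joins C2 and C8. C2 carries the methoxy group, attached through oxygen, and one hydrogen; C8 is the methylene end, with two hydrogens.

Note the pairing as drawn: the two alkene carbons go to opposite ends of the chain. C8 forms its new bond to C1, the carbon end, and C2 forms its new bond to S3, the sulfur end. C8-C2 drops to a single bond. C1-N9 goes from the triple bond drawn in the nitrile sulfide to a double bond. N9 gains no new partner and stays bonded to S3.

New in the product, `CO[C@@H:2]1[CH2:8][C:1](c2cccc(OC(C)=O)c2)=[N:9][S:3]1`: a five-membered ring of S3, N9, C1, C8 and C2, with no formal charge left on N9 or S3. C2 now bears sulfur, oxygen, hydrogen and C8, and is a stereocentre, drawn in one configuration. C1 bears the aryl group, the double bond to N9 and the new bond to C8.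

Counted from the separated molecules; in this class two molecules meet at the saddle point; all at B3LYP-D3(BJ)/def2-SVP, geometries and harmonic frequencies too, as ideal gases at 298.15 K and 1 atm each. From electronic to Gibbs free energy a barrier adds three changes: zero-point energy, thermal enthalpy, and entropy times minus the temperature. 4.1 kcal/mol in electronic energy, 17.2 kcal/mol in free energy: a correction of +13.1 kcal/mol. Two molecules become one unit at the saddle point, so free motion turns into vibration: the entropy term alone comes to +12.6 kcal/mol. Four in five of 491 counted reactions of the class show a correction from +12.2 kcal/mol to +14.8 kcal/mol, median +13.3 kcal/mol; here it lies inside that range. For a further reaction of the class: its electronic barrier plus 13.3 kcal/mol, margin 1.5 kcal/mol: enough in at least four of five counted reactions. For this reaction the sum is 17.4 kcal/mol, the computed barrier 17.2 kcal/mol: a gap of 0.2 kcal/mol, inside the margin.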